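Start with what sits on the reacting atoms in `C[C@@H:4](c1cccc(C(F)(F)F)c1)[OH:3].FC[CH:6]=[O:7]>>C[C:4](c1cccc(C(F)(F)F)c1)=[O:3].FC[CH2:6][OH:7]`. C4 carries a methyl group, an aryl ring with a trifluoromethyl group in the meta position, the hydroxyl oxygen O3 and H4, and H3 sits on O3. C6 is an aldehyde carbon, double-bonded to O7, and next to it stands a carbon bearing one fluorine.

As drawn, from left to right, this step is an uncatalysed transfer of two hydrogens from an alcohol to a carbonyl group.

The bonds H4-C4 and O3-H3 break, while H4-C6 and H3-O7 form. C4-O3 rises to a double bond, and C6-O7 drops to a single bond.

What should that cost, and what should it pay? The forecaster reasoned that the products should lie lower because a ketone would be better stabilized by two carbon substituents than an aldehyde by one. It expected a further gain from conjugation of the ketone with the ring. It thought the trifluoromethyl group would slightly weaken that benefit. The forecaster argued that the fluorine next to the aldehyde carbon would destabilize the carbonyl and make its reduction more rewarding.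

For the climb, the forecaster reasoned that nothing would assist the transfer, with no metal or acid at hand to polarize the carbonyl. It expected the stretching of a strong carbon-hydrogen bond to weigh on the barrier. It reasoned that the benzylic position would weaken that bond somewhat and that the fluorine would make C6 a better hydride acceptor.

Now for numbers: unless something else is named, barriers are counted from the separated molecules and given in electronic energy, in the gas phase, at ωB97M-V/def2-TZVP//B3LYP-D3(BJ)/def2-SVP. The calculation finds a 23.9 kcal/mol barrier above the separated molecules, in electronic energy at ωB97M-V/def2-TZVP//B3LYP-D3(BJ)/def2-SVP in the gas phase. The blind forecast of 34.0 kcal/mol for the barrier in electronic energy above the separated molecules at ωB97M-V/def2-TZVP//B3LYP-D3(BJ)/def2-SVP in the gas phase lies 10.1 kcal/mol over the calculated value.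

That figure belongs to one method, so the next thing to do is keep the structures and swap the method. One set of structures, the saddle point and the minima on both sides as optimised at B3LYP-D3(BJ)/def2-SVP, gives a barrier in electronic energy above the separated molecules in the gas phase of 13.2 kcal/mol at B3LYP-D3(BJ)/def2-SVP, 19.3 kcal/mol at B3LYP-D3(BJ)/def2-TZVP, 22.8 kcal/mol at ωB97X-D/def2-TZVP and 23.9 kcal/mol at ωB97M-V/def2-TZVP. Two of these can be read as shifts. With B3LYP-D3(BJ)/def2-SVP as the reference, B3LYP-D3(BJ)/def2-TZVP//B3LYP-D3(BJ)/def2-SVP gives a barrier, counted from the separated molecules, that is 6.1 kcal/mol higher, in electronic energy in the gas phase. Likewise, with B3LYP-D3(BJ)/def2-SVP as the reference, ωB97X-D/def2-TZVP//B3LYP-D3(BJ)/def2-SVP gives a barrier, counted from the separated molecules, that is 9.6 kcal/mol higher, in electronic energy in the gas phase.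

Last come the continuum solvents. At B3LYP-D3(BJ)/def2-SVP, in electronic energy, a conductor-like polarizable continuum model of acetonitrile in place of the gas phase raises the barrier, counted from the separated molecules, by 2.2 kcal/mol. Next to it, at B3LYP-D3(BJ)/def2-SVP, in electronic energy, the SMD (solvation model based on density) continuum model of acetonitrile in place of the gas phase raises the barrier, counted from the separated molecules, by 1.5 kcal/mol. For the other solvent, at B3LYP-D3(BJ)/def2-SVP, in electronic energy, a conductor-like polarizable continuum model of toluene in place of the gas phase raises the barrier, counted from the separated molecules, by 1.3 kcal/mol.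

Where does the step lead? The path ends with a reaction energy of -5.0 kcal/mol between the minima at the two ends of the path, in electronic energy at ωB97M-V/def2-TZVP//B3LYP-D3(BJ)/def2-SVP in the gas phase. The smaller basis gives a reaction energy of -4.9 kcal/mol between the minima at the two ends of the path, in electronic energy at B3LYP-D3(BJ)/def2-SVP in the gas phase. The separated molecules show a reaction energy of -8.9 kcal/mol between the separate, relaxed molecules of the two sides, in electronic energy at ωB97M-V/def2-TZVP//B3LYP-D3(BJ)/def2-SVP in the gas phase. The blind forecast of -8.0 kcal/mol for the reaction energy in electronic energy between the separate, relaxed molecules of the two sides at ωB97M-V/def2-TZVP//B3LYP-D3(BJ)/def2-SVP in the gas phase lies 0.9 kcal/mol over the calculated value and counts as a hit.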